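`COc1cccc(CC[S@@H+:8][SiH2-:1])c1>>COc1cccc(CC[S:8][SiH3:1])c1`

`C1CCC(CC[S@@H+:8][SiH2-:1])C1>>C1CCC(CC[S:8][SiH3:1])C1`

One class holds both reactions shown: taken from left to right as drawn, either one is a shift of a hydrogen from sulfur to silicon in the Lewis adduct of a silylene with a single thiol molecule, the second half of the insertion into the S-H bond, computed in the gas phase.

In both reactions the same three atoms carry the change: silicon Si1, sulfur S8 and hydrogen H8. On the left-hand side of the 3-methoxyphenyl member and of the cyclopentyl member stands one molecule, in which S8 is bonded to Si1, to H8 and to a carbon of a two-carbon chain. There S8 bears a formal positive charge, and Si1, with two hydrogens of its own, bears a formal negative charge. On the right-hand side of each stands one neutral molecule, in which S8 has Si1 and the chain carbon as its neighbours and Si1 has three hydrogens, the former H8 among them. The right-hand side has the new bond Si1-H8; the bond S8-H8 is lost. The one group that is changed stands at the other end of the chain. The 3-methoxyphenyl member carries there a benzene ring with a methoxy group meta to the chain; the cyclopentyl member carries a saturated five-membered carbon ring. Two methylene carbons separate this group from S8 on both sides, so it sits neither on an atom whose bonds change nor next to one.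

Neither the kind of energy nor the level changes: each number is an electronic reaction energy at B3LYP-D3(BJ)/def2-SVP; the four numbers rest on the structures optimised in the gas phase; a reaction energy is, for both members, the difference between the reactant and the product, each at its lowest located minimum, left-hand side subtracted from right-hand side; reaction energies are ranked with their signs, the more negative being the lower, and not ranked at 1.0 kcal/mol or less apart. Taken in the gas phase, the reaction energy is -43.9 kcal/mol in the 3-methoxyphenyl member's case and -43.4 kcal/mol in the cyclopentyl member's; the two differ by 0.5 kcal/mol: too close to call. The reaction energies in a conductor-like polarizable continuum model of acetonitrile are -39.6 kcal/mol (the 3-methoxyphenyl member) and -38.2 kcal/mol (the cyclopentyl member); the 3-methoxyphenyl member's reaction energy is the lower of the two, by 1.4 kcal/mol. Run the cyclopentyl member's reaction forwards and the 3-methoxyphenyl member's backwards, on paper: the energy of that exchange is the cyclopentyl member's reaction energy less the 3-methoxyphenyl member's. The step from the gas phase to the conductor-like model of acetonitrile changes the reaction energy of the 3-methoxyphenyl member by +4.3 kcal/mol and that of the cyclopentyl member by +5.2 kcal/mol; that takes the difference from +0.5 kcal/mol to +1.4 kcal/mol: a change of 0.9 kcal/mol. From 117 reactions of this class 123 pairs were formed and counted: 0.5 kcal/mol is the median size of a difference's change, 4.3 kcal/mol that of a reaction energy's shift; in eight pairs out of ten the change is 0.9 kcal/mol or less; a lower member is named in the gas phase in 60 pairs; in the conductor-like model of acetonitrile that member stays lower in 38, gives way in none, and the call is too close in 22; this pair is one of the pairs counted for the class. On a further pair from this class, the difference in the gas phase serves as the estimate in the conductor-like model of acetonitrile, to within 0.9 kcal/mol eight times out of ten; the ranking is kept in 38 of 60 ranked pairs; single reaction energies are shifted at least twice as much, 4.3 kcal/mol against 0.5 kcal/mol in the median; agreement between the two settings is counted; the accuracy of the continuum model is a separate matter. Carried over unchanged, this pair's difference would be off by 0.9 kcal/mol, within the 0.9 kcal/mol allowed; in the gas phase no lower member can be named, while in the conductor-like model of acetonitrile the 3-methoxyphenyl member lies lower.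

How often such an estimate holds was counted on some computed cases of the class; for further cases it may hold less often.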